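Look first at the left side of `C[C@:2]12[CH:10]=[CH:11][C@H:4]([O:7][C:8]1=O)[CH:5]=[C:3]2c1cccs1>>C[c:2]1[cH:10][cH:11][cH:4][cH:5][c:3]1-c1cccs1.O=[C:8]=[O:7]`. The bridgehead C2 carries a methyl group and the carbonyl carbon C8 of the lactone bridge. Its neighbour C3 carries a thienyl group. The other bridgehead, C4, carries one hydrogen and the bridge oxygen O7. The bonds C2-C8 and C4-O7 are the two that break, and C8 and O7 leave as carbon dioxide. The right side shows a benzene ring with the methyl and thienyl groups on adjacent carbons.

The step drawn here, read from left to right, is a retro-Diels-Alder loss of carbon dioxide from the bicyclic adduct of a 2-pyrone and an alkyne.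

What would one expect from these structures alone? The forecaster reasoned that the methyl group would stabilise partial positive character at C2. The thienyl group should stabilise the saddle point by delocalising the electrons of the new ring. The forecaster judged the lactone to be well set up geometrically. The forecaster thought the substituents would only modulate the barrier. It reasoned that two sigma bonds of a rigid frame would be traded for a benzene ring and the two strong double bonds of carbon dioxide. A gas molecule would also be released, and the reaction energy should be negative on that trade.

How high is the saddle point, then? Unless something else is named, an energy here is an electronic energy at ωB97M-V/def2-TZVP on geometries from B3LYP-D3(BJ)/def2-SVP in the gas phase, and a barrier is counted from the reactant at its lowest located minimum. The calculation gives an 18.9 kcal/mol barrier in electronic energy above the reactant at its lowest located minimum at ωB97M-V/def2-TZVP//B3LYP-D3(BJ)/def2-SVP in the gas phase. Concerning this height, the blind forecast of 25.0 kcal/mol for the barrier in electronic energy above the reactant at its lowest located minimum at ωB97M-V/def2-TZVP//B3LYP-D3(BJ)/def2-SVP in the gas phase lies 6.1 kcal/mol over the calculated value.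

What does the barrier become once the bare electronic energy gives way to other kinds of energy? Next stands a 17.2 kcal/mol barrier in electronic energy with zero-point energy above the reactant at its lowest located minimum at ωB97M-V/def2-TZVP//B3LYP-D3(BJ)/def2-SVP in the gas phase. Enthalpy comes in as a 17.3 kcal/mol barrier in enthalpy above the reactant at its lowest located minimum at ωB97M-V/def2-TZVP//B3LYP-D3(BJ)/def2-SVP in the gas phase. The harmonic treatment then yields a 17.0 kcal/mol barrier in free energy (harmonic, 1 atm) above the reactant at its lowest located minimum at ωB97M-V/def2-TZVP//B3LYP-D3(BJ)/def2-SVP in the gas phase. Treating the low modes after Grimme yields a 17.0 kcal/mol barrier in free energy (low modes after Grimme, 1 atm) above the reactant at its lowest located minimum at ωB97M-V/def2-TZVP//B3LYP-D3(BJ)/def2-SVP in the gas phase.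

A standard state says at what concentration every dissolved species is taken when its free energy is stated, here molar in place of the pressure of a gas. On the molar state the harmonic treatment yields a 17.0 kcal/mol barrier in free energy (harmonic, 1 M) above the reactant at its lowest located minimum at ωB97M-V/def2-TZVP//B3LYP-D3(BJ)/def2-SVP in the gas phase. The low-mode treatment on that state arrives at a 17.0 kcal/mol barrier in free energy (low modes after Grimme, 1 M) above the reactant at its lowest located minimum at ωB97M-V/def2-TZVP//B3LYP-D3(BJ)/def2-SVP in the gas phase.

From where is the climb counted? The minimum at the reactant end of the path is a starting point of its own. From that zero the calculation has an 18.8 kcal/mol barrier in electronic energy above the minimum at the reactant end of the path at ωB97M-V/def2-TZVP//B3LYP-D3(BJ)/def2-SVP in the gas phase.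

Where does the step lead? The path ends with a reaction energy of -46.9 kcal/mol in electronic energy between the minima at the two ends of the path at ωB97M-V/def2-TZVP//B3LYP-D3(BJ)/def2-SVP in the gas phase. The geometry level has a reaction energy of -52.7 kcal/mol in electronic energy between the minima at the two ends of the path at B3LYP-D3(BJ)/def2-SVP in the gas phase. The step has a reaction energy of -43.3 kcal/mol in electronic energy between the separate, relaxed molecules of the two sides at ωB97M-V/def2-TZVP//B3LYP-D3(BJ)/def2-SVP in the gas phase. The blind forecast of -65.0 kcal/mol for the reaction energy in electronic energy between the separate, relaxed molecules of the two sides at ωB97M-V/def2-TZVP//B3LYP-D3(BJ)/def2-SVP in the gas phase lies 21.7 kcal/mol under the calculated value.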